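`C/[C:3](c1cccc([N+](=O)[O-])c1)=[S+:7]\[O-:2].FC(F)(F)[C:6]#[CH:4]`

Five reacting atoms form the ring in which the bonds change: C3, S7 and O2 from `C/[C:3](=[S+:7]\[O-:2])c1cccc([N+](=O)[O-])c1`, and C4 and C6 from `[CH:4]#[C:6]C(F)(F)F`. What can be read off the drawings? C3 carries the methyl group and the nitrophenyl group and is doubly bonded to S7. S7 carries a formal positive charge, and O2, bonded to it, a formal negative charge. In the alkyne, C6 bears the trifluoromethyl group and C4 bears the hydrogen.

The two ends of the ring-forming fragment are C3 and O2, and the alkyne offers two carbons, so two pairings exist. On the path named substituted carbon at oxygen, C3-C4 and O2-C6 form: `C/[C:3](c1cccc([N+](=O)[O-])c1)=[S+:7]\[O-:2].FC(F)(F)[C:6]#[CH:4]>>C[C@:3]1(c2cccc([N+](=O)[O-])c2)[S:7][O:2][C:6](C(F)(F)F)=[CH:4]1`. On the path named substituted carbon at carbon, C3-C6 and O2-C4 form: `C/[C:3](c1cccc([N+](=O)[O-])c1)=[S+:7]\[O-:2].FC(F)(F)[C:6]#[CH:4]>>C[C@:3]1(c2cccc([N+](=O)[O-])c2)[S:7][O:2][CH:4]=[C:6]1C(F)(F)F`. In both, C3-S7 drops to a single bond and C4-C6 drops to a double bond. The drawings end there. They cannot tell us how close the atoms stand at each saddle point, how high each saddle point lies, or whether the two paths differ in the way their bonds develop. Each of these has to be asked separately.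

Take the separations. For the pairing of C3 with C4 and O2 with C6, the optimised structure has lengths of 2.26 Å for C3-C4 and 2.09 Å for O2-C6 at the transition state of the substituted carbon at oxygen path. For the rival pairing, the calculation finds lengths of 2.39 Å for C3-C6 and 2.00 Å for O2-C4 at the transition state of the substituted carbon at carbon path.

Heights come next, and a height means nothing until its footing is stated: unless something else is named, an energy here is an electronic energy at ωB97M-V/def2-TZVP on geometries from B3LYP-D3(BJ)/def2-SVP in the gas phase, and a barrier is counted from the separated molecules. What, then, do the two saddle points come to from that common zero? On this footing, going from the substituted carbon at carbon path to the substituted carbon at oxygen path raises the barrier in electronic energy above the separated molecules at ωB97M-V/def2-TZVP//B3LYP-D3(BJ)/def2-SVP in the gas phase by 2.3 kcal/mol, from 17.3 kcal/mol to 19.6 kcal/mol. That gap carries the verdict: the substituted carbon at carbon path is favoured over the substituted carbon at oxygen path, of the paths computed.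

A sceptic asks next about the far side of the barrier. What of the products? The reaction energy in electronic energy between the separate, relaxed molecules of the two sides at ωB97M-V/def2-TZVP//B3LYP-D3(BJ)/def2-SVP in the gas phase on the substituted carbon at oxygen path, -52.4 kcal/mol, is higher than that on the substituted carbon at carbon path, -55.2 kcal/mol.

Do the saddle points sit at different places along their paths? A measure of bond change has to be named before that can be answered: the bond orders are of Wiberg's kind, in the IAO basis, at B3LYP-D3(BJ)/def2-SVP. On that measure, the transition state is early in both paths. And how do the two forming bonds share the change? Here, the two paths are about the same in the mean share of their change in bond order that the two forming bonds have made and the synchronicity, all at the transition state.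

One doubt remains: how do the two barriers stand at the level used for the geometries themselves? There, the barrier in electronic energy above the separated molecules at B3LYP-D3(BJ)/def2-SVP in the gas phase on the substituted carbon at oxygen path, 10.8 kcal/mol, is higher than that on the substituted carbon at carbon path, 6.7 kcal/mol.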